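`COC(=O)[C:8]#[N+:7][S-:5].C[C:1](C)=[CH:9]CC#N`

The ester group sits directly on C8, and C8 is joined by a triple bond to N7. N7 carries the formal positive charge, and S5, bonded to N7 and to nothing else, carries the formal negative charge. In the alkene partner, C1 bears two methyl groups, while C9 bears one hydrogen and a methylene that links it to the cyano group. The two ends of the C8, N7, S5 chain are thus set against the two carbons of the alkene. The step as drawn is `COC(=O)[C:8]#[N+:7][S-:5].C[C:1](C)=[CH:9]CC#N>>COC(=O)[C:8]1=[N:7][S:5][C:1](C)(C)[C@H:9]1CC#N`.

The step drawn here, read from left to right, is a 1,3-dipolar cycloaddition of a nitrile sulfide to an alkene.

The product holds a five-membered ring. Going round it, the atoms are C8, N7, S5, C1 and C9. Two bonds form: C8-C9 joins the carbon with the ester group to the carbon with the cyano-bearing chain, and S5-C1 joins sulfur to the carbon with the two methyl groups. C9-C1 drops to a single bond, and C8-N7, drawn triple on the left, is drawn double on the right. The formal charges on N7 and S5 are gone in the drawn product, and C1 ends up bonded to four carbon and sulfur neighbours with no hydrogen. The ester group and the cyano group appear unchanged on both sides of the arrow.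

Energies and distances lie beyond the drawing, and for them the discussion turns to the calculation. Throughout, barriers are counted from the complex of the two partners; unless something else is named they are given in electronic energy, in the gas phase, at B3LYP-D3(BJ)/def2-SVP. Likewise, bond orders are Wiberg bond orders in the IAO basis.

On C8-C9 and S5-C1, 1% into the stretch of the path in which the bonds change, the electronic energy at B3LYP-D3(BJ)/def2-SVP in the gas phase stands at 9.8 kcal/mol above the complex of the two partners; C8-C9 is 2.59 Å long (bond order 0.06), S5-C1 is 3.18 Å long (0.04).

Where does the transition state lie? The transition state lies at 27% of the stretch of the path in which the bonds change.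

How far have the bond changes come at that point? Judged by how far the bond changes have come at the transition state, 25% on average (under 40% early, over 60% late), the transition state is early; the per cent of the stretch says where it lies on the way, which is another measure.

How high is the transition state? The calculation finds a 14.0 kcal/mol barrier in electronic energy above the complex of the two partners at B3LYP-D3(BJ)/def2-SVP in the gas phase. Beside it stands a 17.0 kcal/mol barrier in electronic energy above the complex of the two partners at ωB97M-V/def2-TZVP//B3LYP-D3(BJ)/def2-SVP in the gas phase.

Along the path the bonds change in one stage.

Back on C8-C9 and S5-C1, 75% into the stretch of the path in which the bonds change, the electronic energy at B3LYP-D3(BJ)/def2-SVP in the gas phase stands at 13.6 kcal/mol below the complex of the two partners; C8-C9 is 1.59 Å long (bond order 0.92), S5-C1 is 2.48 Å long (0.68).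

At 75% of that stretch the path is not yet at its end: the energy there lies 23.0 kcal/mol above the minimum at the product end of the path. The calculation gives a reaction energy in electronic energy between the minima at the two ends of the path at B3LYP-D3(BJ)/def2-SVP in the gas phase that comes to -36.6 kcal/mol. For steps of this kind the more reliable ωB97M-V/def2-TZVP puts the reaction energy about 10 kcal/mol lower than B3LYP-D3(BJ)/def2-SVP does, which would make it about -47 kcal/mol for this step.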